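I take the drawing: `C(CC[CH2:5][Br:1])[N:2](CCCSc1c2nc[nH]c2ncn1)C1CCCCC1>>[Br-:1].C1CC(CCC1)[N+:2]1(CCC[CH2:5]1)CCCSc1ncnc2[nH]cnc12`. The forecaster reasoned at once that a neutral molecule would turn into an ion pair. It reasoned that this charge separation would push the barrier up. It expected a late transition state, with departing bromide bearing a heavy negative charge. That bromide should be held only by its attraction to the developing positive nitrogen.

Now I read the structures myself. N2 carries a cyclohexyl group, a three-carbon chain to a sulfur atom on the fused ring system, and a four-carbon arm that ends at C5 and Br1. In the product N2 sits in a five-membered ring and bears a formal positive charge. Bromide stands apart as an anion. C5-N2 forms. Br1-C5 breaks. What happens here is a ring closure in which an amine displaces bromide from its own chain.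

Back to the forecast. A tertiary amine should be a good nucleophile and bromide a good leaving group. C5 should be easy to reach as a primary carbon. The short arm should keep nitrogen, C5 and bromine from lying on one line, at some cost in energy. The cyclohexyl group should add a small cost as the nitrogen turns quaternary. From these the forecaster concluded on one figure for the barrier. The forecaster reasoned that a late transition state would have Br1-C5 stretched well past its normal length. It expected C5-N2 to be fairly advanced there. It argued that the ring would favour a short nitrogen contact. It thought that bromine would need strong participation from nitrogen to leave.

Now I turn to the calculation. OrbMol v2 (a neural network potential) yielded both energies and geometries. Counting starts at the reactant-side minimum, with gas-phase electronic energy, where nothing else is named.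

How high is the step? The calculation returns a barrier that comes to 22.5 kcal/mol. The blind forecast of 24.0 kcal/mol for the barrier came out 1.5 kcal/mol too high. Beside it I set a reaction energy of 0.5 kcal/mol from the first minimum to the last, where the products stay together as an ion pair. The path was traced from one initial conformer.

I turn to the two bonds at C5. The bond orders are of Wiberg's kind, from GFN2-xTB. I find a C5-N2 bond order of 0.31 at the saddle and a Br1-C5 bond order of 0.56. These bond orders put the saddle earlier than the late one that the forecaster expected.

Now the distances, bromine's bond to carbon in the first place. I set a Br1-C5 distance of 1.96 Å at the reactant end beside Br1-C5 at 2.49 Å at the saddle. The forecast of 2.55 Å for Br1-C5 lay 0.06 Å too long.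

Then the new bond to nitrogen. I put a C5-N2 distance of 1.54 Å at the product end beside a C5-N2 length of 2.10 Å in the transition state. The forecast of 2.05 Å for C5-N2 was 0.05 Å too short. The potential was built to copy ωB97M-V with def2-TZVPD. The reaction energy is uphill only because nothing solvates the ions in the gas phase: in a polar solvent such a ring closure runs downhill, to the ammonium salt.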